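`C[C:1]1=[N+:6]([O-:7])CCC1.c1cc([C:5]#[CH:9])co1`

Five atoms make up the ring in which the bonds change: C1, N6 and O7 from one partner, C5 and C9 from the other. The step as drawn: `C[C:1]1=[N+:6]([O-:7])CCC1.c1cc([C:5]#[CH:9])co1>>C[C@@:1]12CCC[N:6]1[O:7][C:5](c1ccoc1)=[CH:9]2`. The step drawn here, read from left to right, is a 1,3-dipolar cycloaddition of a nitrone to an alkyne.

Left-hand partner: C1 is double-bonded to N6, N6 carries the positive charge and O7 the negative one. C1 also bears a methyl group, and a chain of three methylene carbons links C1 back to N6, so both atoms already sit in a ring. Other partner: C5 and C9 are the two alkyne carbons, with the furan ring on C5 and a hydrogen on C9.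

Now what the drawing demands. Two bonds form, C1-C9 and O7-C5. C1-N6 drops to a single bond. C9-C5 is triple on the left and double on the right. N6-O7 is drawn single on both sides, and the formal charges on N6 and O7 are gone on the right. Walking round the new ring in the product: C1, N6, O7, C5, C9, back to C1. C1 there has four neighbours other than hydrogen: the methyl carbon, a methylene carbon, N6 and C9. The methyl group stays on C1 and the furan ring on C5.

Conventions for everything below: unless the sentence names something else, read every energy as electronic energy at B3LYP-D3(BJ)/def2-SVP in the gas phase and every barrier as measured from the complex of the two partners. Likewise, by bond order is meant the Wiberg bond order in the IAO basis, by charge the IAO charge. The path has a single stage.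

The atoms to watch on the path are C1 with C9 and O7 with C5. Take C1-C9 and O7-C5 at a point on the way up: once 26% of the stretch of the path in which the bonds change lies behind, the electronic energy at B3LYP-D3(BJ)/def2-SVP in the gas phase has come to 16.0 kcal/mol above the complex of the two partners; C1-C9 measures 2.30 Å (bond order 0.19), O7-C5 measures 2.31 Å (0.16).

Where does the transition state lie? The transition state comes at 39% of the stretch of the path in which the bonds change.

How high does it stand? The climb comes out as an 18.1 kcal/mol barrier above the complex of the two partners, in electronic energy at B3LYP-D3(BJ)/def2-SVP in the gas phase, beside a 20.8 kcal/mol barrier above the complex of the two partners, in electronic energy at ωB97M-V/def2-TZVP//B3LYP-D3(BJ)/def2-SVP in the gas phase.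

How far have the two forming bonds come at the transition state? The two forming bonds have made 32% of their change in bond order at the transition state, on average: by that measure (under 40% early, over 60% late) it is early; where it lies on the way, in per cent of the stretch, is another measure.

Now C1-C9 and O7-C5 on the other side of the transition state: once 49% of the stretch of the path in which the bonds change lies behind, the electronic energy at B3LYP-D3(BJ)/def2-SVP in the gas phase has come to 16.3 kcal/mol above the complex of the two partners; C1-C9 measures 2.00 Å (bond order 0.53), O7-C5 measures 2.06 Å (0.42).

From the point at 49% of that stretch the energy has 52.7 kcal/mol yet to fall to the minimum at the product end of the path. The step has a -36.4 kcal/mol reaction energy between the minima at the two ends of the path, in electronic energy at B3LYP-D3(BJ)/def2-SVP in the gas phase.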